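Which bonds have to be made and broken in `C(Oc1c(c(Br)c(Br)c(CN(C(=O)NCc2cc(O)c(c(Br)c2Br)O)CCCC(=O)OC)[c:3]1)O)[CH:7]=[CH2:5]>>C(c1c(Br)c(Br)c(c(c1)O)O)NC(N(Cc1c(c(Br)c(c2[c:3]1[CH2:5][CH:7]CO2)O)Br)CCCC(=O)OC)=O`? C5-C3 forms. C5-C7 turns into a single bond. As drawn, no bond breaks.

In kind, the step is an attack of an aryl radical on an allyl group that closes a six-membered ring.

Before any number, what can the structures themselves tell us? C3 is a ring carbon that carries the open valence and bears no hydrogen. One ring neighbour of C3 bears the oxygen of the allyl group; the other bears the methylene group attached to nitrogen. C5 is the terminal methylene carbon of the allyl group, and C7 is its inner carbon. In the product, C7 carries the open valence and C5 stands between C3 and C7. Two bromine atoms sit on the same ring, neither of them on a neighbour of C3.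

A sceptic wants the geometry before believing any energy. How far apart are C5 and C3 in the transition structure, and how much has C5-C7 changed there? The calculation finds C5-C3 measuring 2.36 Å at the saddle and a C5-C7 distance of 1.34 Å at the saddle point. What do those figures mean alone? Beside them stand a C5-C7 distance of 1.32 Å in the path's first minimum and a C5-C7 distance of 1.49 Å at the product end. The closed ring has C5-C3 at 1.51 Å in the path's last minimum.

Only now is an energy worth asking for: how high does the barrier lie, and where does the step finish? OrbMol v2 (a neural network potential) provided both geometries and energies. Here values are gas-phase free energy (298 K and 1 atm, low modes treated after Grimme), measured from the reactant-side minimum. The calculation puts the climb at a 5.0 kcal/mol barrier. The step finishes with a -36.4 kcal/mol reaction energy, from one end of the path to the other. The path was traced from one starting conformer. The potential was built to copy ωB97M-V with def2-TZVPD.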